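`C/[C:7](c1c(F)c(F)c(F)c(F)c1F)=[S+:5]\[O-:8].C[C:1]#[C:3]Br>>C[C@@:7]1(c2c(F)c(F)c(F)c(F)c2F)[S:5][O:8][C:1](C)=[C:3]1Br`

`COC/[C:7](C)=[S+:5]/[O-:8].C[C:1]#[C:3]Br>>COC[C@@:7]1(C)[S:5][O:8][C:1](C)=[C:3]1Br`

Taken from left to right as drawn, the one reaction is a 1,3-dipolar cycloaddition of a sulfine (a thiocarbonyl oxide) to an alkyne and so is the other.

One group differs between the two drawings: the pentafluorophenyl member carries a pentafluorophenyl ring on C7, and the methoxymethyl member carries a methoxymethyl group there. Each left-hand side has two molecules. One is the sulfine of that member, with a methyl group and the varied group on C7, a double bond from C7 to S5, a positive charge on S5 and a negative charge on O8. The other, in both members, is the alkyne, with a triple bond between C1 and C3, a methyl group on C1 and bromine on C3. Each right-hand side has one molecule, with a ring of five atoms: C7, S5, O8, C1 and C3, in that order. Two bonds are new: C7-C3 forms and O8-C1 forms. C7-S5 drops to a single bond. C3-C1 is a double bond in the ring, where the alkyne has a triple bond. The charges on S5 and O8 are gone. The varied group is attached directly to C7 on both sides, so it stands on an atom whose bonds change. On the left, C7 is the carbon of the double bond to S5; on the right, C7 is a ring carbon bonded to S5 and C3.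

A difference of 1.0 kcal/mol or less is too close to call; above that, the lower reaction energy is the more negative or less positive one; one definition serves both members: right-hand side less left-hand side, taken between the separate, relaxed molecules of the two sides; the four numbers rest on the structures optimised at B3LYP-D3(BJ)/def2-SVP, on which the harmonic frequencies are computed at the same level; only the kind of energy changes; level and medium stay B3LYP-D3(BJ)/def2-SVP and the gas phase; in the free energies the temperature is 298.15 K and each molecule is an ideal gas at 1 atm; a product that is one molecule has less free motion than the two reactants had, and only the free energy counts that loss of entropy.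

In electronic energy, -62.4 kcal/mol is computed as the reaction energy of the pentafluorophenyl member, -67.3 kcal/mol as that of the methoxymethyl member, so that the methoxymethyl member lies 4.9 kcal/mol lower.

Taken in free energy, the reaction energy is -45.0 kcal/mol in the pentafluorophenyl member's case and -50.6 kcal/mol in the methoxymethyl member's: a difference of 5.6 kcal/mol, and the methoxymethyl member lies lower.

Subtracting the pentafluorophenyl member's reaction energy from the methoxymethyl member's gives the energy of a formal exchange: the methoxymethyl member's reaction forwards, the pentafluorophenyl member's backwards.

Between electronic energy and free energy the shifts in reaction energy are +17.4 kcal/mol for the pentafluorophenyl member, +16.7 kcal/mol for the methoxymethyl member: the difference goes from -4.9 kcal/mol to -5.6 kcal/mol, a change of 0.7 kcal/mol.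

For this class the count runs over 566 pairs, which draw on 461 reactions: signs aside, the median is 17.2 kcal/mol for a reaction energy's shift and 0.6 kcal/mol for a difference's change, and 1.0 kcal/mol bounds the change in eight pairs out of ten; a lower member is named in electronic energy in 435 pairs; in free energy that member stays lower in 403, gives way in none, and the call is too close in 32; that count includes this pair.

For a pair of the class that was not counted, the difference in free energy can be put equal to the one in electronic energy, a rule that is off by 1.0 kcal/mol or less eight times out of ten; the lower member stays the lower in 403 of 435 pairs that can be ranked; for a single reaction energy the median shift is 17.2 kcal/mol, two times the difference's 0.6 kcal/mol or more; the accuracy of the harmonic treatment is not what these counts test.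

In this pair the difference changes by 0.7 kcal/mol, within the rule's 1.0 kcal/mol; the methoxymethyl member stays the lower member, in electronic energy and in free energy.

How often such an estimate holds was counted on some computed cases of the class; for further cases it may hold less often.

Oxidised sulfur needs a larger basis than def2-SVP. With the geometries unchanged, a better level, ωB97M-V/def2-TZVP, gives electronic reaction energies of -53.6 kcal/mol for the pentafluorophenyl member and -56.7 kcal/mol for the methoxymethyl member.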